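`CO[C:6]1=[C:5](OC)[C@H:7](c2ccoc2)[C:4]1=O`

Around the ring of the reactant, C6 and C5 each carry a methoxy group, C7 carries one hydrogen and a furan ring, and C4 carries the carbonyl oxygen: `CO[C:6]1=[C:5](OC)[C@H:7](c2ccoc2)[C:4]1=O>>CO[C:6](/[C:5](OC)=[CH:7]\c1ccoc1)=[C:4]=O`. As drawn, from left to right, this step is an electrocyclic ring opening of a cyclobutenone to a vinylketene. The reactant is a four-membered carbocycle built from C4, C6, C5 and C7. Its one ring double bond joins C6 and C5, so each methoxy group stands on an alkene carbon. C4, the carbonyl carbon, is bonded to C6 on one side and to C7 on the other, which places the ketone between an alkene carbon and a saturated carbon. C7 is the one saturated ring carbon and the one stereocentre of the molecule, drawn with a defined configuration. The furan ring is bonded to C7 through a carbon separated from the ring oxygen by one further carbon, and C5, the other ring neighbour of C7, bears the second methoxy group. Each of the four ring bonds changes in this step. C4-C7 breaks, and this one cleavage opens the ring; no bond forms between atoms that were unbonded in the reactant. C4-C6 rises to a double bond, C5-C7 rises to a double bond, and C6-C5 drops to a single bond. The product is an open chain with two new double bonds. C4 now bears two double bonds, one to its oxygen and one to C6, and is the middle carbon of the ketene unit. C7 now bears its hydrogen, the furan ring and a double bond to C5, and it is a stereocentre no longer. The new alkene is drawn with C6 and the furan ring cis. Both barriers count from the minimum at the reactant end of the path, at B3LYP-D3(BJ)/def2-SVP, with geometries and harmonic frequencies of that level, as an ideal gas at 298.15 K and 1 atm; in this class one molecule passes through the saddle point. A Gibbs free energy of activation adds to the electronic barrier the changes in zero-point energy, thermal enthalpy and, times minus the temperature, entropy. A correction of -0.2 kcal/mol leads from 25.9 kcal/mol in electronic energy to 25.7 kcal/mol in free energy. Over 96 counted reactions of the class: a median of -1.4 kcal/mol, -2.0 kcal/mol to -1.0 kcal/mol for four in five; here it lies over that range. For a further reaction of the class: its electronic barrier less 1.4 kcal/mol, margin 0.6 kcal/mol: enough in at least four of five counted reactions. 25.9 kcal/mol less 1.4 kcal/mol leaves 24.5 kcal/mol; computed: 25.7 kcal/mol; the gap, 1.2 kcal/mol, lies outside the margin.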